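`C[N+:5]([B-:6](F)(F)[CH2:8][C:9](c1cccc(Cl)c1)=[CH2:4])=[CH2:3]>>C[N:5]([B:6](F)F)[CH2:3][CH2:4][C:9](c1cccc(Cl)c1)=[CH2:8]`

`C[N+:5]([B-:6](F)(F)[CH2:8][C:9](c1c(F)c(F)c(F)c(F)c1F)=[CH2:4])=[CH2:3]>>C[N:5]([B:6](F)F)[CH2:3][CH2:4][C:9](c1c(F)c(F)c(F)c(F)c1F)=[CH2:8]`

Read from left to right, both reactions drawn here are of one class: each is a transfer of the allyl group from boron to the imine carbon within the adduct of an allylborane with an imine, over a ring of six, giving an aminoborane.

The single change between the two structures is the aryl ring on C9: the 3-chlorophenyl member carries a benzene ring with one chlorine, the pentafluorophenyl member a benzene ring with five fluorines. Everything else in the drawing is alike. Start at the nitrogen. N5 carries a methyl group, is joined by a double bond to the methylene carbon C3, and holds a formal plus charge. Its neighbour B6 holds the formal minus charge and carries two fluorines and the allyl chain. That chain runs from the methylene carbon C8 to C9, and C9 is joined by a double bond to the terminal methylene carbon C4. Going from C3 through N5, B6, C8 and C9 to C4 gives a chain of six atoms, and its two ends are the atoms that meet. The new bond is C4-C3, and C8-B6 breaks in the same step. C4-C9 drops to a single bond, C9-C8 rises to a double bond, and N5-C3 drops to a single bond. The aryl ring sits on C9, an atom that neither gains nor loses a neighbour, and C9 is next to both C4 and C8. Each product is a neutral aminoborane. N5 is bonded to its methyl group, to B6 with its two fluorines, and to C3; C3 is bonded to C4, and C4 to C9, which carries the aryl ring and a double bond to the terminal methylene carbon C8.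

The two barriers have the same kind of zero: the reactant at its lowest located minimum; both kinds of energy rest on the geometries computed at B3LYP-D3(BJ)/def2-SVP, and the harmonic frequencies are computed there too; at 1.0 kcal/mol or less a gap counts as too close to call; the barriers are given at B3LYP-D3(BJ)/def2-SVP, in the gas phase, all of them; a free energy here means 298.15 K and an ideal gas at 1 atm for every molecule.

The barriers in electronic energy are 3.9 kcal/mol for the 3-chlorophenyl member and 7.1 kcal/mol for the pentafluorophenyl member; between the two lies a gap of 3.2 kcal/mol, the 3-chlorophenyl member being the lower.

In free energy one finds a barrier of 6.1 kcal/mol for the 3-chlorophenyl member and of 8.6 kcal/mol for the pentafluorophenyl member; the 3-chlorophenyl member's is the lower by 2.5 kcal/mol.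

The 3-chlorophenyl member's barrier moves by +2.2 kcal/mol from electronic energy to free energy, the pentafluorophenyl member's by +1.5 kcal/mol; with its sign, as the pentafluorophenyl member's barrier less the 3-chlorophenyl member's, the gap reads +3.2 kcal/mol and then +2.5 kcal/mol: a move of 0.7 kcal/mol.

Across 101 counted pairs of 97 reactions in this class, the median size of a barrier's move is 1.6 kcal/mol, that of a gap's move 0.3 kcal/mol; 0.7 kcal/mol or less is the move of eight gaps in ten; where the gap is called in electronic energy, in 71 pairs, the order holds in free energy in 64, turns in none and is too close to call in 7; this pair is one of those counted.

When a further pair of the class is taken up, what the gap is in electronic energy serves as the estimate in free energy, and eight of ten stay within 0.7 kcal/mol of that; a single barrier is another matter: its median move, 1.6 kcal/mol, is at least twice the gap's, 0.3 kcal/mol; these numbers are on the change of the kind of energy alone, not on how true the harmonic treatment is.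

Here the gap moves by 0.7 kcal/mol, which is within the allowance of 0.7 kcal/mol; the 3-chlorophenyl member has the lower barrier in electronic energy and in free energy alike: the order holds.

How often such an estimate holds was counted on some computed cases of the class; for further cases it may hold less often.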